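`COC/[CH:9]=[CH:1]/[CH:4]=[CH2:7].FC[CH:6]=[O:5]`

Six atoms make up the ring in which the bonds change: C9, C1, C4 and C7 from the diene, C6 and O5 from the aldehyde. Let us put the two molecules on the board, the diene `COC/[CH:9]=[CH:1]/[CH:4]=[CH2:7]` and the aldehyde `FC[CH:6]=[O:5]`. The diene carries a methoxymethyl group on C9, and C7 is a methylene end. The aldehyde carries a fluoromethyl group on C6. Each end of the diene can meet either end of the carbonyl, and that gives us a fork.

One way of pairing the ends is drawn as `COC/[CH:9]=[CH:1]/[CH:4]=[CH2:7].FC[CH:6]=[O:5]>>COC[C@H:9]1[CH:1]=[CH:4][CH2:7][O:5][C@@H:6]1CF`. Here C9-C6 forms and C7-O5 forms, and we call this pairing ortho. The other pairing is drawn as `COC/[CH:9]=[CH:1]/[CH:4]=[CH2:7].FC[CH:6]=[O:5]>>COC[C@H:9]1[CH:1]=[CH:4][CH2:7][C@H:6](CF)[O:5]1`. Here C7-C6 forms and C9-O5 forms, and this pairing is meta. In the ortho products C6, with its fluoromethyl group, is bonded to C9, with its methoxymethyl group. In the meta products C6 and C9 are joined through O5.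

Whichever pairing we draw, the rest of the ring is common ground: C1-C4 rises to a double bond, C9-C1 drops to a single bond, C4-C7 drops to a single bond, and C6-O5 drops to a single bond.

Each pairing then splits again, this time by name alone: the bonds stay as drawn, and the transition state is exo or endo. We have four paths and four products: `COC[C@H]1C=CCO[C@@H]1CF` for exo ortho, `COC[C@H]1C=CC[C@H](CF)O1` for exo meta, `COC[C@@H]1C=CCO[C@@H]1CF` for endo ortho and `COC[C@H]1C=CC[C@@H](CF)O1` for endo meta.

The board now holds some open questions. How long are the new bonds at each transition state? How high is each barrier, and which of the four paths has the lowest? Which of the new bonds has come further on a given path? And what, at the saddle point, goes with the barrier?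

Before we read anything off the saddle points, a word on our yardsticks: the bond orders are of Wiberg's kind, in the IAO basis and the charges are IAO charges, at B3LYP-D3(BJ)/def2-SVP.

We begin with the lengths of the two new bonds on each path, taking the paths in the order in which we wrote the products. The calculation finds C9-C6 at 2.12 Å and C7-O5 at 2.01 Å at the transition state of the exo ortho path. The optimised structure has C7-C6 at 2.03 Å and C9-O5 at 2.13 Å at the transition state of the exo meta path. Moving to the endo paths, we read C9-C6 at 2.05 Å and C7-O5 at 2.00 Å at the transition state of the endo ortho path. The remaining path has C7-C6 at 2.01 Å and C9-O5 at 2.12 Å at the transition state of the endo meta path.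

Now the heights. What follows is electronic energy at ωB97M-V/def2-TZVP on geometries from B3LYP-D3(BJ)/def2-SVP in the gas phase, with each barrier counted from the separated molecules, wherever nothing else is named. Across the four products, in rising order of the reaction energy in electronic energy between the separate, relaxed molecules of the two sides at ωB97M-V/def2-TZVP//B3LYP-D3(BJ)/def2-SVP in the gas phase: the exo meta path, -30.8 kcal/mol, and the endo meta path, -30.6 kcal/mol, and the endo ortho path, -30.3 kcal/mol, about the same; the exo ortho path, -28.8 kcal/mol. The saddle points themselves come next: in rising order of the barrier in electronic energy above the separated molecules at ωB97M-V/def2-TZVP//B3LYP-D3(BJ)/def2-SVP in the gas phase: the endo meta path, 18.1 kcal/mol; the exo meta path, 21.4 kcal/mol, and the endo ortho path, 22.3 kcal/mol, about the same; the exo ortho path, 25.0 kcal/mol.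

Let us put the two meta paths side by side. The endo meta path is favoured over the exo meta path, of the paths computed, and the barrier in electronic energy above the separated molecules at ωB97M-V/def2-TZVP//B3LYP-D3(BJ)/def2-SVP in the gas phase of the exo meta path lies 3.3 kcal/mol above that of the endo meta path. Along the endo pair, the barrier in electronic energy above the separated molecules at ωB97M-V/def2-TZVP//B3LYP-D3(BJ)/def2-SVP in the gas phase of the endo meta path lies 4.2 kcal/mol below that of the endo ortho path.

What sets these saddle points apart? How far has each transition state moved along its path? The transition state of the exo ortho path is central, and the transition state of the endo ortho path is central. The transition state of the exo meta path is early, and the transition state of the endo meta path is early.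

Within the meta pair, which of the two new bonds has come further? At the transition state of the exo meta path, C9-O5 is less advanced than C7-C6. C7-C6 is further along than C9-O5 at the transition state of the endo meta path.

Charge is the other thing we can read at a saddle point. What do the two ends of the diene carry on the endo paths? On one path we find a charge of -0.14 e on C9 at the transition state of the endo ortho path and a charge of -0.13 e on C7. On the other we find a charge of -0.29 e on C7 at the transition state of the endo meta path and a charge of 0.00 e on C9.

For O5 we set all four paths side by side: in rising order of the charge on O5 at the transition state: the exo meta path, -0.49 e, and the endo meta path, -0.48 e, about the same; the endo ortho path, -0.44 e, and the exo ortho path, -0.43 e, about the same. Does the charge on O5 go along with the barrier here? Among the four paths, in every pair that differs in both, the lower barrier in electronic energy above the separated molecules at ωB97M-V/def2-TZVP//B3LYP-D3(BJ)/def2-SVP in the gas phase goes with the more negative charge on O5 at the transition state; in two further pairs the barrier differs though that charge does not.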